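Start with the frontier orbitals, and give the two molecules their names: partner A is `C/[C:8](=[S+:7]\[O-:2])C(=O)C(F)(F)F`, which bears O2, S7 and C8, and partner B is `C[C:4]#[C:5]CC#N`, which bears C4 and C5. For partner A, the calculation has the HOMO of partner A at -7.7 eV at B3LYP-D3(BJ)/def2-SVP and the LUMO of partner A at -3.8 eV at B3LYP-D3(BJ)/def2-SVP. Partner B comes with the HOMO of partner B at -7.5 eV at B3LYP-D3(BJ)/def2-SVP and the LUMO of partner B at 0.3 eV at B3LYP-D3(BJ)/def2-SVP. Keep those levels in mind and look at what the two molecules are meant to do, which is drawn here as `C/[C:8](C(=O)C(F)(F)F)=[S+:7]\[O-:2].C[C:4]#[C:5]CC#N>>C[C@:8]1(C(=O)C(F)(F)F)[S:7][O:2][C:4](C)=[C:5]1CC#N`. As drawn, from left to right, this step is a 1,3-dipolar cycloaddition of a sulfine (a thiocarbonyl oxide) to an alkyne. This sulfine has two forms, and this step starts from the one with the larger group on carbon across from the oxygen; its barrier and reaction energy count from that form alone.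

Now read the drawing. Two new bonds form, C8-C5 and O2-C4. C8-S7 drops to a single bond, and the triple bond C5-C4 ends up as a double bond inside the new ring. That ring has five members: C8, S7, O2, C4 and C5. The formal charges on S7 and O2 are gone from the product. C8 carries a methyl group and a carbonyl group with a trifluoromethyl group on it. C4 carries a methyl group, and C5 carries a methylene group with a cyano group at its end.

This leaves several open questions. Which partner gives up electrons as the two meet? How far has each new bond come at the saddle point? How high is the climb, and where does the step end?

Take the electrons to begin with. The gap from the HOMO of partner B to the LUMO of partner A at B3LYP-D3(BJ)/def2-SVP, 3.7 eV, is smaller than the gap from the HOMO of partner A to the LUMO of partner B at B3LYP-D3(BJ)/def2-SVP, 8.0 eV. Bond orders are Wiberg bond orders in the IAO basis and charges are IAO charges, at B3LYP-D3(BJ)/def2-SVP. In the computed structure, partner B has given up 0.10 e of charge at the transition state.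

Next, the geometry. The optimised saddle point has C8-C5 at 2.19 Å and O2-C4 at 2.18 Å at the transition state, and the product end of the path has a C8-C5 distance of 1.52 Å at the product end of the path and an O2-C4 distance of 1.36 Å. The new bonds there carry a bond order of 0.34 for C8-C5 at the transition state and a bond order of 0.29 for O2-C4. What about the bonds of the two starting molecules? The same structure carries a bond order of 1.22 for C8-S7 and a bond order of 2.37 for C5-C4.

Put as progress along the way to the product, C8-C5 has covered 35% of the way to its product bond order, and O2-C4 has covered 27% of the way to its product bond order. Where does that place the structure on the path? Here, the saddle point is early. Does anything sit between the two ends of the path? In the calculation, along the path the bonds change in one stage.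

That leaves the energy, and the terms for it need stating. Unless something else is named, barriers are counted from the separated molecules and given in electronic energy, in the gas phase, at ωB97M-V/def2-TZVP//B3LYP-D3(BJ)/def2-SVP. The climb to the saddle point comes out as a barrier that comes to 24.4 kcal/mol above the separated molecules, in electronic energy at ωB97M-V/def2-TZVP//B3LYP-D3(BJ)/def2-SVP in the gas phase. For the finished five-membered ring, the calculation has a reaction energy of -52.7 kcal/mol between the separate, relaxed molecules of the two sides, in electronic energy at ωB97M-V/def2-TZVP//B3LYP-D3(BJ)/def2-SVP in the gas phase.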